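`CC(C)(C)C[CH2:3][C:9](=O)[CH:1]=[N+:4]=[N-:6]`

The carbonyl carbon C9 has two carbon neighbours. One is the methylene carbon C3, which heads a chain ending in a tert-butyl group. The other is C1, which bears one hydrogen and the diazo nitrogens N4 and N6. The step as drawn is `CC(C)(C)C[CH2:3][C:9](=O)[CH:1]=[N+:4]=[N-:6]>>CC(C)(C)C[CH2:3][CH:1]=[C:9]=O.[N:4]#[N:6]`.

As drawn, from left to right, this step is a Wolff rearrangement.

What must change? Two bonds break, C1-N4 and C3-C9. The new C3-C1 bond forms, and C9-C1 rises to a double bond. N4-N6 rises to a triple bond as N4 and N6 leave as dinitrogen.

What could the structures alone suggest? The forecaster pictured the loss of dinitrogen and the shift of C3 as one event. The forecaster reasoned that the primary carbon C3 would migrate reasonably well but would lack the extra electron release of a more substituted carbon. The forecaster judged the tert-butyl group too remote to take part electronically. The forecaster argued that the release of dinitrogen from a high-energy diazo group should outweigh the cost of the cumulated double bonds.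

How high is the climb? Barriers are counted from the reactant at its lowest located minimum; unless something else is named they are given in electronic energy, in the gas phase, at ωB97M-V/def2-TZVP//B3LYP-D3(BJ)/def2-SVP. The calculation arrives at a barrier of 33.5 kcal/mol in electronic energy above the reactant at its lowest located minimum at ωB97M-V/def2-TZVP//B3LYP-D3(BJ)/def2-SVP in the gas phase. The blind forecast of 28.0 kcal/mol for the barrier in electronic energy above the reactant at its lowest located minimum at ωB97M-V/def2-TZVP//B3LYP-D3(BJ)/def2-SVP in the gas phase lies 5.5 kcal/mol under the calculated value.

Does that number stay put once the nuclei are allowed to vibrate? First on the ladder comes a barrier of 30.0 kcal/mol in electronic energy with zero-point energy above the reactant at its lowest located minimum at ωB97M-V/def2-TZVP//B3LYP-D3(BJ)/def2-SVP in the gas phase. Then comes a barrier of 30.6 kcal/mol in enthalpy above the reactant at its lowest located minimum at ωB97M-V/def2-TZVP//B3LYP-D3(BJ)/def2-SVP in the gas phase. The ladder goes on to a barrier of 29.1 kcal/mol in free energy (harmonic, 1 atm) above the reactant at its lowest located minimum at ωB97M-V/def2-TZVP//B3LYP-D3(BJ)/def2-SVP in the gas phase and to a barrier of 29.1 kcal/mol in free energy (harmonic, 1 M) above the reactant at its lowest located minimum at ωB97M-V/def2-TZVP//B3LYP-D3(BJ)/def2-SVP in the gas phase.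

The treatment of low modes after Grimme gives each vibration an entropy between that of a harmonic oscillator and that of a free rotor, closer to the rotor the softer the vibration, while zero-point energy and enthalpy stay harmonic. With it the ladder ends on a barrier of 29.3 kcal/mol in free energy (low modes after Grimme, 1 atm) above the reactant at its lowest located minimum at ωB97M-V/def2-TZVP//B3LYP-D3(BJ)/def2-SVP in the gas phase and on a barrier of 29.3 kcal/mol in free energy (low modes after Grimme, 1 M) above the reactant at its lowest located minimum at ωB97M-V/def2-TZVP//B3LYP-D3(BJ)/def2-SVP in the gas phase.

What happens when only the method changes? On the geometries optimised at B3LYP-D3(BJ)/def2-SVP, the saddle point's and those of the minima on both sides, the barrier in electronic energy above the reactant at its lowest located minimum in the gas phase comes to 43.7 kcal/mol at B3LYP-D3(BJ)/def2-SVP, 37.8 kcal/mol at B3LYP-D3(BJ)/def2-TZVP, 40.5 kcal/mol at M06-2X/6-31G(d), 48.8 kcal/mol at PBE0-D3(BJ)/def2-SVP and 33.5 kcal/mol at ωB97M-V/def2-TZVP. Taken one at a time, in electronic energy in the gas phase, the change from B3LYP-D3(BJ)/def2-SVP to B3LYP-D3(BJ)/def2-TZVP//B3LYP-D3(BJ)/def2-SVP lowers the barrier, counted from the reactant at its lowest located minimum, by 5.9 kcal/mol. Likewise, in electronic energy in the gas phase, the change from B3LYP-D3(BJ)/def2-SVP to M06-2X/6-31G(d)//B3LYP-D3(BJ)/def2-SVP lowers the barrier, counted from the reactant at its lowest located minimum, by 3.2 kcal/mol. And in electronic energy in the gas phase, the change from B3LYP-D3(BJ)/def2-SVP to PBE0-D3(BJ)/def2-SVP//B3LYP-D3(BJ)/def2-SVP raises the barrier, counted from the reactant at its lowest located minimum, by 5.0 kcal/mol.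

Does a surrounding continuum change the picture? Going from the gas phase to a conductor-like polarizable continuum model of toluene at B3LYP-D3(BJ)/def2-SVP, in electronic energy, moves the barrier, counted from the reactant at its lowest located minimum, by 0.5 kcal/mol, which counts as about the same, and going from the gas phase to the SMD (solvation model based on density) continuum model of toluene at B3LYP-D3(BJ)/def2-SVP, in electronic energy, moves the barrier, counted from the reactant at its lowest located minimum, by 0.6 kcal/mol, which counts as about the same. Going from the gas phase to a conductor-like polarizable continuum model of acetonitrile at B3LYP-D3(BJ)/def2-SVP, in electronic energy, moves the barrier, counted from the reactant at its lowest located minimum, by 0.8 kcal/mol, which counts as about the same, and going from the gas phase to the SMD (solvation model based on density) continuum model of acetonitrile at B3LYP-D3(BJ)/def2-SVP, in electronic energy, moves the barrier, counted from the reactant at its lowest located minimum, by 0.1 kcal/mol, which counts as about the same.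

Where does the step lead? The calculation reaches a -32.3 kcal/mol reaction energy in electronic energy between the separate, relaxed molecules of the two sides at ωB97M-V/def2-TZVP//B3LYP-D3(BJ)/def2-SVP in the gas phase. The blind forecast of -22.0 kcal/mol for the reaction energy in electronic energy between the separate, relaxed molecules of the two sides at ωB97M-V/def2-TZVP//B3LYP-D3(BJ)/def2-SVP in the gas phase lies 10.3 kcal/mol over the calculated value. A second count gives a -33.2 kcal/mol reaction energy in electronic energy between the minima at the two ends of the path at ωB97M-V/def2-TZVP//B3LYP-D3(BJ)/def2-SVP in the gas phase. A third gives a -22.7 kcal/mol reaction energy in electronic energy between the minima at the two ends of the path at B3LYP-D3(BJ)/def2-SVP in the gas phase.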